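Two new bonds have to be made in `C/[CH:2]=[CH:9]/[CH:1]=[CH2:5].CCC[CH:8]=[O:3]>>CCC[C@H:8]1[C@@H:2](C)[CH:9]=[CH:1][CH2:5][O:3]1`: C2-C8 and C5-O3. Nothing breaks outright; the other changes are changes of bond type. Reading the drawing atom by atom, C8-O3 drops to a single bond. C2-C9 and C1-C5 each drop to a single bond as well, and C9-C1 rises to a double bond. The product is a ring of six atoms, running C8, C2, C9, C1, C5, O3, with the propyl group on C8, the methyl group on C2 and one double bond left in the ring.

The step drawn here, read from left to right, is a hetero-Diels-Alder reaction of a diene with a heterodienophile.

How high is the pass between the two starting molecules and that ring? And how firm is that figure once the method or the surroundings change? The saddle point on this path is the endo one, with propyl as the reference group, and at it the reacting atoms form a ring of six atoms.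

Unless the sentence names something else, read every energy as electronic energy at ωB97M-V/def2-TZVP on geometries from B3LYP-D3(BJ)/def2-SVP in the gas phase and every barrier as measured from the separated molecules. On that footing the calculation arrives at a barrier of 27.5 kcal/mol at ωB97M-V/def2-TZVP//B3LYP-D3(BJ)/def2-SVP in the gas phase, in electronic energy, above the separated molecules.

Now the same atoms in the same places, treated by other methods. Keeping the structures of the saddle point and of the minima on both sides as B3LYP-D3(BJ)/def2-SVP gave them, the barrier in electronic energy above the separated molecules in the gas phase is 22.8 kcal/mol at B3LYP-D3(BJ)/def2-SVP, 26.1 kcal/mol at B3LYP-D3(BJ)/def2-TZVP, 26.1 kcal/mol at M06-2X/6-311+G(d,p), 27.5 kcal/mol at ωB97X-D/6-311+G(d,p) and 27.5 kcal/mol at ωB97M-V/def2-TZVP. Each of these can be set against the method that supplied the structures. Take the first comparison: going from B3LYP-D3(BJ)/def2-SVP to B3LYP-D3(BJ)/def2-TZVP//B3LYP-D3(BJ)/def2-SVP, in electronic energy in the gas phase, raises the barrier, counted from the separated molecules, by 3.3 kcal/mol. Next in line, going from B3LYP-D3(BJ)/def2-SVP to M06-2X/6-311+G(d,p)//B3LYP-D3(BJ)/def2-SVP, in electronic energy in the gas phase, raises the barrier, counted from the separated molecules, by 3.3 kcal/mol. For the third, going from B3LYP-D3(BJ)/def2-SVP to ωB97X-D/6-311+G(d,p)//B3LYP-D3(BJ)/def2-SVP, in electronic energy in the gas phase, raises the barrier, counted from the separated molecules, by 4.7 kcal/mol.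

Last come the surroundings, since a chemist reaches for a solvent when setting up a step like this. What happens to the barrier once the molecules sit inside a solvent model? Start with the first of two solvents: the barrier, counted from the separated molecules, rises by 1.6 kcal/mol on the way from the gas phase into a conductor-like polarizable continuum model of acetonitrile, at B3LYP-D3(BJ)/def2-SVP, in electronic energy. With the second model for that same solvent, the barrier, counted from the separated molecules, rises by 1.6 kcal/mol on the way from the gas phase into the SMD (solvation model based on density) continuum model of acetonitrile, at B3LYP-D3(BJ)/def2-SVP, in electronic energy. Turning to the other solvent, the barrier, counted from the separated molecules, moves by 0.9 kcal/mol on the way from the gas phase into a conductor-like polarizable continuum model of toluene, at B3LYP-D3(BJ)/def2-SVP, in electronic energy: the two values count as about the same. Under its second model, the barrier, counted from the separated molecules, rises by 1.2 kcal/mol on the way from the gas phase into the SMD (solvation model based on density) continuum model of toluene, at B3LYP-D3(BJ)/def2-SVP, in electronic energy.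

That leaves the other end of the path, the ring itself. The ring closure shows a reaction energy of -20.2 kcal/mol at B3LYP-D3(BJ)/def2-SVP in the gas phase, in electronic energy, between the minima at the two ends of the path. The step has a reaction energy of -22.6 kcal/mol at ωB97M-V/def2-TZVP//B3LYP-D3(BJ)/def2-SVP in the gas phase, in electronic energy, between the minima at the two ends of the path.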